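At the reactant end of the path, with every bond still as drawn, the step reads `COC[C@H:9]([CH:4]=[CH2:7])[O:8][C:6]#[N:5]>>COC/[CH:9]=[CH:4]/[CH2:7][N:5]=[C:6]=[O:8]`. As drawn, from left to right, this step is a [3,3]-sigmatropic rearrangement of an allylic cyanate or thiocyanate to an isocyanate or isothiocyanate.

The reactant, `COC[C@H:9]([CH:4]=[CH2:7])[O:8][C:6]#[N:5]`, is an allylic cyanate. Its saturated carbon C9 is a stereocentre and carries four different partners: a hydrogen, the cyanate oxygen O8, the vinyl carbon C4 and a methoxymethyl group. O8 is singly bonded to C9 and to C6, and C6 is triply bonded to the terminal nitrogen N5. Neither C6 nor N5 carries any further group. In the vinyl group, C4 is doubly bonded to C7; C4 bears one hydrogen, and C7 is a methylene end with two. The ether oxygen of the methoxymethyl group stands one methylene carbon away from C9, and that group is the one substituent on the three-carbon allyl unit besides the cyanate.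

The product, `COC/[CH:9]=[CH:4]/[CH2:7][N:5]=[C:6]=[O:8]`, is an isocyanate. One bond forms and one breaks between the labelled atoms: a new bond N5-C7 forms, joining the nitrogen to the methylene end, and O8-C9 breaks, detaching the oxygen from the stereocentre. Four further bonds change their drawn order: C4-C7 drops to a single bond, C9-C4 rises to a double bond, N5-C6 drops to a double bond and C6-O8 rises to a double bond. The nitrogen thus stands at the other end of the allyl unit from the one that held the oxygen. C9 ends as an alkene carbon that keeps its hydrogen and its methoxymethyl group, its stereocentre is gone, and the new alkene is drawn trans. C7 ends as a methylene group between C4 and N5, and O8 ends as the terminal atom of the isocyanate. At the saddle point the reacting atoms form a ring of six atoms, running C9, C4, C7, N5, C6, O8 and back to C9.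

At B3LYP-D3(BJ)/def2-SVP in the gas phase: electronic energies, counted from the minimum at the reactant end of the path; a bond's progress is the share made of its change in Wiberg bond order between the path's two ends. 13.3 kcal/mol up to the saddle point, -30.4 kcal/mol from end to end of the path. The saddle point in numbers: N5-C7 2.46 Å (bond order 0.17) and O8-C9 2.05 Å (bond order 0.32). There the two forming and breaking bonds have come 39% of their way on the mean; in its class, 162 steps computed alike, the median is 38% and eight of ten lie between 34% and 41%: this step lies inside that span. Of these steps the half with a reaction energy of -29.8 kcal/mol or under has its saddle points at a median of 36%, the other half at 40%: in this class the bonds have come less far at the saddle points of the more downhill steps; this step is of the more downhill half. Its class beside two others computed alike, in the order of their median reaction energies; each gives that median and the median of how far the bonds have come at the saddle points: 258 steps of the kind a 1,3-dipolar cycloaddition of an azomethine ylide to an alkene: -43.0 kcal/mol, 27%; this step's own class, 162 steps: -29.8 kcal/mol, 38%; 54 steps of the kind an ester pyrolysis (syn elimination of an acid from a carboxylic or carbonic ester): +9.6 kcal/mol, 53%. Eight of ten or more of the steps of this step's class keep within 4 points of its median; allow for as much on a next step of the class; less far the more downhill that next step is.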